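Notes to self on the acyl shift in `C[CH-]/[N+](=N/C)C(=O)O`. Reading the drawn reactant `C/[N:2]=[N+:9](\[C:8](=O)O)[CH-:5]C`: N9 carries the formal positive charge and has three neighbours, namely N2 by a double bond, the carboxyl carbon C8, and the carbanion carbon C5. C5 carries the formal negative charge, a methyl group and one hydrogen. N2 carries a methyl group. C8 belongs to a carboxylic acid group, with its carbonyl oxygen and its hydroxyl group.

In the product `C/[N:2]=[N:9]/[CH:5](C)[C:8](=O)O` the acid group sits on C5, and both formal charges are gone. So C5-C8 forms and C8-N9 breaks, a shift of the carboxyl carbon from nitrogen to the neighbouring carbon. At the saddle point C5, C8 and N9 form a three-membered ring of reacting atoms; N2 lies outside that ring, on the N9-N2 bond.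

The saddle point and the minima on both sides were optimised at B3LYP-D3(BJ)/def2-SVP; every other level is a single point on those structures. Open questions: how high is the barrier at the geometry's own level? What does the dispersion term do to it? What does a different level with a different basis set give?

Convention for everything below: energies are given in electronic energy at B3LYP-D3(BJ)/def2-SVP in the gas phase, unless something else is named, and a barrier is counted from the minimum at the reactant end of the path.

For the shift of C8 the calculation finds a 23.0 kcal/mol barrier in electronic energy above the minimum at the reactant end of the path at B3LYP-D3(BJ)/def2-SVP in the gas phase. The step ends with a reaction energy of -30.6 kcal/mol in electronic energy between the minima at the two ends of the path at B3LYP-D3(BJ)/def2-SVP in the gas phase.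

Next, the same name with the dispersion term left off. Here the climb comes out as a 22.1 kcal/mol barrier in electronic energy above the minimum at the reactant end of the path at B3LYP/def2-SVP//B3LYP-D3(BJ)/def2-SVP in the gas phase. On that term, at B3LYP-D3(BJ)/def2-SVP, in electronic energy, the D3(BJ) dispersion term moves the barrier, counted from the minimum at the reactant end of the path, by 0.9 kcal/mol, which counts as about the same. The two minima are separated by a reaction energy of -32.0 kcal/mol in electronic energy between the minima at the two ends of the path at B3LYP/def2-SVP//B3LYP-D3(BJ)/def2-SVP in the gas phase.

Then the third level. Its single points yield a 22.4 kcal/mol barrier in electronic energy above the minimum at the reactant end of the path at ωB97M-V/def2-TZVP//B3LYP-D3(BJ)/def2-SVP in the gas phase. For the two ends of the path they yield a reaction energy of -38.8 kcal/mol in electronic energy between the minima at the two ends of the path at ωB97M-V/def2-TZVP//B3LYP-D3(BJ)/def2-SVP in the gas phase. As for the barrier's shift, set against B3LYP-D3(BJ)/def2-SVP, ωB97M-V/def2-TZVP//B3LYP-D3(BJ)/def2-SVP moves the barrier, counted from the minimum at the reactant end of the path, by 0.6 kcal/mol, which counts as about the same, both in electronic energy in the gas phase.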